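I read the bonds off `C[S@:1]([CH2:2][CH3:5])=[N:7]S(=O)(=O)CC#N>>[CH2:5]=[CH2:2].C[S:1][NH:7]S(=O)(=O)CC#N`: H5-N7 forms, H5-C5 breaks, C2-S1 breaks. C5-C2 rises to a double bond, and S1-N7 drops to a single bond. One hydrogen passes from carbon C5 to nitrogen N7, and the two-carbon chain leaves S1. S1 keeps its methyl group and stays bonded to N7. N7 keeps the sulfonyl group, with the cyano group at the far end of it. The two products are `C=C` and `CSNS(=O)(=O)CC#N`.

As drawn, from left to right, this step is a syn elimination of a sulfilimine over five centres, the nitrogen taking the beta hydrogen, giving an alkene and a sulfenamide.

I work from one set of structures. The saddle point and the minima on both sides were optimised at B3LYP-D3(BJ)/def2-SVP, and every other level I use is a single point on those geometries. I put my questions now. How high is the barrier at that level? What does each other level give for the barrier and for the reaction energy? How large is each shift?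

Energies are given in electronic energy at B3LYP-D3(BJ)/def2-SVP in the gas phase, unless something else is named, and a barrier is counted from the reactant at its lowest located minimum.

I begin with the level of the geometries. The calculation gives a barrier in electronic energy above the reactant at its lowest located minimum at B3LYP-D3(BJ)/def2-SVP in the gas phase that comes to 23.7 kcal/mol. For the two sides of the step I write down a reaction energy of 4.7 kcal/mol in electronic energy between the separate, relaxed molecules of the two sides at B3LYP-D3(BJ)/def2-SVP in the gas phase.

Now the other levels, one at a time. I keep the basis set and turn to the next level. The saddle point now stands at a barrier in electronic energy above the reactant at its lowest located minimum at B3LYP/def2-SVP//B3LYP-D3(BJ)/def2-SVP in the gas phase that comes to 23.3 kcal/mol. The two sides come to a reaction energy of -2.1 kcal/mol in electronic energy between the separate, relaxed molecules of the two sides at B3LYP/def2-SVP//B3LYP-D3(BJ)/def2-SVP in the gas phase. Set against B3LYP-D3(BJ)/def2-SVP, B3LYP/def2-SVP//B3LYP-D3(BJ)/def2-SVP moves the barrier, counted from the reactant at its lowest located minimum, by 0.4 kcal/mol, which counts as about the same, both in electronic energy in the gas phase.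

Still on this basis set, I change the functional. I note a barrier in electronic energy above the reactant at its lowest located minimum at ωB97X-D/def2-SVP//B3LYP-D3(BJ)/def2-SVP in the gas phase that comes to 28.5 kcal/mol. Beside it goes a reaction energy of 4.0 kcal/mol in electronic energy between the separate, relaxed molecules of the two sides at ωB97X-D/def2-SVP//B3LYP-D3(BJ)/def2-SVP in the gas phase. Set against B3LYP-D3(BJ)/def2-SVP, ωB97X-D/def2-SVP//B3LYP-D3(BJ)/def2-SVP raises the barrier, counted from the reactant at its lowest located minimum, by 4.8 kcal/mol, both in electronic energy in the gas phase.

I hold that functional and change the basis set. The step now has a barrier in electronic energy above the reactant at its lowest located minimum at ωB97X-D/6-311+G(d,p)//B3LYP-D3(BJ)/def2-SVP in the gas phase that comes to 29.8 kcal/mol. For the two sides I take a reaction energy of 3.9 kcal/mol in electronic energy between the separate, relaxed molecules of the two sides at ωB97X-D/6-311+G(d,p)//B3LYP-D3(BJ)/def2-SVP in the gas phase. Set against B3LYP-D3(BJ)/def2-SVP, ωB97X-D/6-311+G(d,p)//B3LYP-D3(BJ)/def2-SVP raises the barrier, counted from the reactant at its lowest located minimum, by 6.1 kcal/mol, both in electronic energy in the gas phase.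

Two levels remain, and they share a basis set. I start with the first of them. Its entry for the saddle point is a barrier in electronic energy above the reactant at its lowest located minimum at PBE0-D3(BJ)/def2-TZVP//B3LYP-D3(BJ)/def2-SVP in the gas phase that comes to 32.3 kcal/mol. Its entry for the two sides is a reaction energy of 15.2 kcal/mol in electronic energy between the separate, relaxed molecules of the two sides at PBE0-D3(BJ)/def2-TZVP//B3LYP-D3(BJ)/def2-SVP in the gas phase. Set against B3LYP-D3(BJ)/def2-SVP, PBE0-D3(BJ)/def2-TZVP//B3LYP-D3(BJ)/def2-SVP raises the barrier, counted from the reactant at its lowest located minimum, by 8.6 kcal/mol, both in electronic energy in the gas phase.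

I end with the other one. The saddle point has a barrier in electronic energy above the reactant at its lowest located minimum at M06-2X/def2-TZVP//B3LYP-D3(BJ)/def2-SVP in the gas phase that comes to 34.6 kcal/mol. The two sides have a reaction energy of 9.6 kcal/mol in electronic energy between the separate, relaxed molecules of the two sides at M06-2X/def2-TZVP//B3LYP-D3(BJ)/def2-SVP in the gas phase. Set against B3LYP-D3(BJ)/def2-SVP, M06-2X/def2-TZVP//B3LYP-D3(BJ)/def2-SVP raises the barrier, counted from the reactant at its lowest located minimum, by 10.9 kcal/mol, both in electronic energy in the gas phase.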